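Which number is the barrier for this ring losing sulfur dioxide, when several get quoted for the same saddle point?

Let's start with the drawing: `COC(=O)O[C:1]1=[CH:10][CH:6]=[C:4](C)[CH2:3][S:8](=O)(=O)[CH2:5]1>>COC(=O)O[C:1](/[CH:10]=[CH:6]\[C:4](C)=[CH2:3])=[CH2:5].O=[S:8]=O`. The reactant is a seven-membered ring. Its sulfur, S8, carries two oxygens and is bonded to the methylene carbons C3 and C5. C3 is bonded to C4, which bears a methyl group. C5 is bonded to C1, which bears the oxygen of the methyl carbonate group. C3-S8 and C5-S8 break, and sulfur dioxide leaves. C3-C4 rises to a double bond, C1-C5 rises to a double bond and C6-C10 rises to a double bond, while C4-C6 drops to a single bond and C10-C1 drops to a single bond.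

The step drawn here, read from left to right, is a cheletropic loss of sulfur dioxide from a 2,7-dihydrothiepine 1,1-dioxide to a hexa-1,3,5-triene whose middle double bond is cis along the chain.

From these structures the forecaster expected the oxygen on C1 and the methyl on C4 to lower the barrier slightly. It reasoned that neither group would be a strong donor or acceptor. The forecaster argued that the barrier should sit near that of a typical sulfur dioxide loss from a medium ring. The forecaster reasoned that the broken carbon-sulfur bonds would be repaid by new carbon-carbon pi bonds, free sulfur dioxide and the extended conjugation of the triene. It concluded that the electronic energy should fall across the step.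

Now for the energies, and keep in mind that each barrier below belongs to one saddle point. Unless something else is named, an energy here is an electronic energy at ωB97M-V/def2-TZVP on geometries from B3LYP-D3(BJ)/def2-SVP in the gas phase, and a barrier is counted from the reactant at its lowest located minimum. For this saddle point the calculation gives a 39.0 kcal/mol barrier in electronic energy above the reactant at its lowest located minimum at ωB97M-V/def2-TZVP//B3LYP-D3(BJ)/def2-SVP in the gas phase. The blind forecast of 31.0 kcal/mol for the barrier in electronic energy above the reactant at its lowest located minimum at ωB97M-V/def2-TZVP//B3LYP-D3(BJ)/def2-SVP in the gas phase was 8.0 kcal/mol too low.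

Let's walk through the kinds of energy. With the zero-point term included, we arrive at a 36.4 kcal/mol barrier in electronic energy with zero-point energy above the reactant at its lowest located minimum at ωB97M-V/def2-TZVP//B3LYP-D3(BJ)/def2-SVP in the gas phase. The next kind brings a 36.9 kcal/mol barrier in enthalpy above the reactant at its lowest located minimum at ωB97M-V/def2-TZVP//B3LYP-D3(BJ)/def2-SVP in the gas phase. Free energy then stands as a 35.3 kcal/mol barrier in free energy (harmonic, 1 atm) above the reactant at its lowest located minimum at ωB97M-V/def2-TZVP//B3LYP-D3(BJ)/def2-SVP in the gas phase. The treatment of the low modes gives a 35.5 kcal/mol barrier in free energy (low modes after Grimme, 1 atm) above the reactant at its lowest located minimum at ωB97M-V/def2-TZVP//B3LYP-D3(BJ)/def2-SVP in the gas phase.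

A free energy for dissolved species is quoted at a standard state, a fixed reference concentration for every species, chosen by convention. At that reference the harmonic treatment gives a 35.3 kcal/mol barrier in free energy (harmonic, 1 M) above the reactant at its lowest located minimum at ωB97M-V/def2-TZVP//B3LYP-D3(BJ)/def2-SVP in the gas phase. The Grimme treatment gives a 35.5 kcal/mol barrier in free energy (low modes after Grimme, 1 M) above the reactant at its lowest located minimum at ωB97M-V/def2-TZVP//B3LYP-D3(BJ)/def2-SVP in the gas phase.

Now let's turn to the method. With the saddle point and the minima on both sides kept as optimised at B3LYP-D3(BJ)/def2-SVP, the barrier in electronic energy above the reactant at its lowest located minimum in the gas phase comes to 22.5 kcal/mol at B3LYP-D3(BJ)/def2-SVP, 22.6 kcal/mol at B3LYP/6-31G(d), 24.4 kcal/mol at B3LYP-D3(BJ)/6-31G(d), 26.9 kcal/mol at B3LYP-D3(BJ)/def2-TZVP and 39.0 kcal/mol at ωB97M-V/def2-TZVP. Taking the geometry's own level as the reference, going from B3LYP-D3(BJ)/def2-SVP to B3LYP/6-31G(d)//B3LYP-D3(BJ)/def2-SVP, in electronic energy in the gas phase, moves the barrier, counted from the reactant at its lowest located minimum, by 0.1 kcal/mol, which counts as about the same. The second comparison is this one: going from B3LYP-D3(BJ)/def2-SVP to B3LYP-D3(BJ)/6-31G(d)//B3LYP-D3(BJ)/def2-SVP, in electronic energy in the gas phase, raises the barrier, counted from the reactant at its lowest located minimum, by 1.9 kcal/mol. Finally, going from B3LYP-D3(BJ)/def2-SVP to B3LYP-D3(BJ)/def2-TZVP//B3LYP-D3(BJ)/def2-SVP, in electronic energy in the gas phase, raises the barrier, counted from the reactant at its lowest located minimum, by 4.4 kcal/mol.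

That leaves where the step leads. The path has a reaction energy of 22.1 kcal/mol in electronic energy between the minima at the two ends of the path at ωB97M-V/def2-TZVP//B3LYP-D3(BJ)/def2-SVP in the gas phase. The same path shows a reaction energy of 10.9 kcal/mol in electronic energy between the minima at the two ends of the path at B3LYP-D3(BJ)/def2-SVP in the gas phase. The two sides have a reaction energy of 24.4 kcal/mol in electronic energy between the separate, relaxed molecules of the two sides at ωB97M-V/def2-TZVP//B3LYP-D3(BJ)/def2-SVP in the gas phase. The blind forecast of -12.0 kcal/mol for the reaction energy in electronic energy between the separate, relaxed molecules of the two sides at ωB97M-V/def2-TZVP//B3LYP-D3(BJ)/def2-SVP in the gas phase was 36.4 kcal/mol too low.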